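The question: by what path does the step `COC(=O)[c:5]1c(=O)o[cH:4][cH:2][cH:3]1.C[C:7]([N+](=O)[O-])=[CH2:1]>>COC(=O)[C@@:5]12C(=O)O[C@@H:4]([CH:2]=[CH:3]1)[CH2:1][C@@:7]2(C)[N+](=O)[O-]` run from the two reactants to the bridged product, and how high is its barrier?

The step drawn here, read from left to right, is a Diels-Alder reaction of a 2-pyrone with an alkene.

The pyrone is a six-membered ring with one ring oxygen and a ring carbonyl group. On this ring, C5 carries the methyl ester group and is bonded to the ring carbonyl carbon, while C4 carries one hydrogen and is bonded to the ring oxygen. C3 and C2 link C5 to C4, and each of them carries one hydrogen. In the alkene, C7 carries the nitro group and a methyl group, and C1 is the methylene end.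

Two bonds form, C5-C7 and C4-C1. C5-C7 joins the two carbons that bear no hydrogen; C4-C1 joins two carbons that both bear hydrogen. C3-C2 rises to a double bond, and C5-C3, C2-C4 and C7-C1 each drops to a single bond. In the product, three bridges of two atoms each link C5 and C4: C3 with C2, C7 with C1, and the ring carbonyl carbon with the ring oxygen. The ester group stays on C5, and the nitro and methyl groups stay on C7.

What the drawing leaves open is the energy profile and the timing of the two new bonds. Throughout, what follows is electronic energy at B3LYP-D3(BJ)/def2-SVP in the gas phase wherever nothing else is named, with each barrier counted from the complex of the two partners. The charges are IAO charges and the bond orders are of Wiberg's kind, in the IAO basis.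

For C5-C7 and C4-C1, 3% into the stretch of the path in which the bonds change, the electronic energy at B3LYP-D3(BJ)/def2-SVP in the gas phase stands at 8.5 kcal/mol above the complex of the two partners; C5-C7 is 2.86 Å long (bond order 0.04), C4-C1 is 2.50 Å long (0.08).

Where does the transition state lie? The transition state comes at 36% of the stretch of the path in which the bonds change. Judged by how far the bond changes have come at the transition state, 37% on average (under 40% early, over 60% late), the transition state is early; the per cent of the stretch says where it lies on the way, which is another measure.

How high does it stand? The calculation finds a barrier in electronic energy above the complex of the two partners at B3LYP-D3(BJ)/def2-SVP in the gas phase that comes to 20.8 kcal/mol. Beside it stands a barrier in electronic energy above the complex of the two partners at ωB97M-V/def2-TZVP//B3LYP-D3(BJ)/def2-SVP in the gas phase that comes to 24.7 kcal/mol.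

At the transition state, which of the two new bonds has come further? At the transition state, C4-C1 is further along than C5-C7.

Do C4-C1 and C5-C7 change together or one after the other? Along the path C4-C1 changes before C5-C7. C4-C1 reaches half of its change at 35% of the stretch of the path in which the bonds change, and C5-C7 reaches half of its change at 61% of that stretch. The path runs in one stage.

Looking again at C5-C7 and C4-C1, 97% into the stretch of the path in which the bonds change, the electronic energy at B3LYP-D3(BJ)/def2-SVP in the gas phase stands at 4.8 kcal/mol below the complex of the two partners; C5-C7 is 1.72 Å long (bond order 0.83), C4-C1 is 1.54 Å long (0.97).

The point at 97% of that stretch is not the path's end: its energy stands 8.0 kcal/mol above the minimum at the product end of the path. The step has a reaction energy of -12.8 kcal/mol in electronic energy between the minima at the two ends of the path at B3LYP-D3(BJ)/def2-SVP in the gas phase. On the same geometries the more reliable ωB97M-V/def2-TZVP gives this step a reaction energy of -21.3 kcal/mol.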